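Which bonds have to be made and which broken in `C[N+:5]([B-:8](F)(F)[CH2:1][C:2](c1cccc(Cl)c1)=[CH2:4])=[CH2:3]>>C[N:5]([B:8](F)F)[CH2:3][CH2:4][C:2](c1cccc(Cl)c1)=[CH2:1]`?

C4-C3 has to form and C1-B8 has to break. The step drawn here, read from left to right, is a transfer of the allyl group from boron to the imine carbon within the adduct of an allylborane with an imine, over a ring of six, giving an aminoborane. Let us take the reactant atom by atom. B8 carries two fluorines, the methylene carbon C1 and N5, and it bears a formal negative charge. N5 bears the formal positive charge; besides B8 it carries a methyl group and a double bond to the methylene end C3. C1 is joined to C2, and C2 carries a phenyl ring with chlorine in the meta position, along with a double bond to the methylene end C4. C1, C2 and C4 make up the allyl group. It is bound to B8 through C1 in the reactant and to C3 through C4 in the product. In the same step N5-C3 drops to a single bond, C4-C2 drops to a single bond, and C2-C1 rises to a double bond. In the product, N5 is neutral and carries the methyl group, B8 and C3. B8 is neutral too and has three bonds, two to fluorine and one to N5. C3 and C4 are now two methylene carbons in a chain from N5 to C2, and C1 is the methylene end of the new double bond. At the saddle point, the six atoms of the ring lie roughly as in the boat form of cyclohexane.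

The geometries are those optimised in the gas phase, and a solvent model enters by single-point energies on them; each barrier stands above the reactant at its lowest located minimum; one level serves throughout, B3LYP-D3(BJ)/def2-SVP, and the energies are electronic. From the gas phase to a conductor-like polarizable continuum model of toluene this step's barrier goes from 12.5 kcal/mol to 14.0 kcal/mol; the shift with the change of medium is +1.5 kcal/mol. With 192 steps of this class counted, the median shift of the barrier is +1.1 kcal/mol; eight of ten lie between +0.6 kcal/mol and +1.8 kcal/mol; this step is one of the counted; it lies within that span. As for a further step of this class, the estimate of the barrier in the conductor-like model of toluene is the value in the gas phase plus 1.1 kcal/mol; the margin on that is 0.7 kcal/mol, the farthest that the span runs from its median; the margin is on the shift alone, not on how true the continuum model is; at 0.7 kcal/mol the margin is over half of the median's 1.1 kcal/mol: the rule says which way the barrier shifts rather than how far. On the present step 12.5 kcal/mol plus 1.1 kcal/mol comes out at 13.6 kcal/mol; computed in the conductor-like model of toluene, the barrier is 14.0 kcal/mol, and that leaves 0.4 kcal/mol, inside the margin; the barrier in the gas phase, left as it is, lies 1.5 kcal/mol from the value computed in the conductor-like model of toluene.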